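Begin with the groups on the reacting atoms, as the drawing gives them: `CS(=O)(=O)[N:4]=[N+:3]=[N-:5].CC(C)(C)OC[C:6]#[CH:7]>>CC(C)(C)OC[c:6]1[n:5][n:3][n:4](S(C)(=O)=O)[cH:7]1`. The step drawn here, read from left to right, is a 1,3-dipolar cycloaddition of an azide to an alkyne. What is the molecule on the left? It is methanesulfonyl azide, a chain of three nitrogens with N3 in the middle. N4 carries the sulfonyl group, and the sulfur of that group bears a methyl group and two oxygens. N3 carries a formal positive charge. N5, at the far end, carries a formal negative charge and no further group. Both links of the chain are drawn double, so N3-N5 is a double bond in the azide.

And the partner? It is an alkyne with one open end. C7 is the terminal carbon and bears one hydrogen. C6 bears a methylene group, and that methylene is joined to the oxygen of a tert-butyl ether, so the whole substituent on C6 is a tert-butoxymethyl group. C7-C6 is drawn as a triple bond.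

Which atoms meet? The two ends of the azide chain, N4 and N5, meet the two carbons of the alkyne. Two bonds form: N4-C7 and N5-C6. You can read the orientation straight from the labels: the nitrogen with the sulfonyl group bonds to the carbon with the hydrogen, and the bare nitrogen bonds to the carbon with the tert-butoxymethyl group.

What is new in the product? A five-membered triazole ring of C6, C7, N4, N3 and N5, in which N3-N5 and C7-C6 are both ring bonds. N4 now bears the sulfonyl group as a ring atom, C7 bears its hydrogen, and C6 bears the tert-butoxymethyl group, with C7 standing between N4 and C6.

In this class two molecules meet at the saddle point; level, geometries and harmonic frequencies: B3LYP-D3(BJ)/def2-SVP; ideal gases, 298.15 K, 1 atm each; barriers count from the separated molecules. The Gibbs free energy of activation is the electronic barrier plus the changes in zero-point energy and thermal enthalpy, plus the entropy term, which is minus the temperature times the change in entropy. In electronic energy 12.3 kcal/mol, in free energy 25.3 kcal/mol: this reaction's correction comes to +13.0 kcal/mol. By itself the entropy term is +12.6 kcal/mol: two molecules that moved freely are one unit at the saddle point, and that motion is now vibration. 132 reactions counted for the class: a median correction of +12.4 kcal/mol, four in five between +11.5 kcal/mol and +14.1 kcal/mol; here it lies inside that range. A margin of 1.7 kcal/mol around the electronic barrier plus 12.4 kcal/mol took in at least four in five of these reactions: keep it for a further reaction. 12.3 kcal/mol plus 12.4 kcal/mol makes 24.7 kcal/mol; computed: 25.3 kcal/mol; the gap, 0.6 kcal/mol, lies inside the margin.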